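Start with me at the reactant end of the path, where no bond has started to change yet. Here is the step as drawn: `CC[C:9](=[CH2:8])[C:1](=[OH+])[C:6](C(F)(F)F)=[CH2:2]>>CC[C+:9]1[CH2:8][CH2:2][C:6](C(F)(F)F)=[C:1]1O`. The step drawn here, read from left to right, is a Nazarov cyclisation.

What do you have on the left? You have a ketone carbon, C1, whose oxygen carries a proton and the formal positive charge. C1 has two carbon neighbours, C9 and C6. Each of these neighbours carries a double bond to a methylene end: C9 to C8, and C6 to C2. Read along the skeleton and you get an open chain of five carbons, C8, C9, C1, C6, C2, with the oxygen on the middle one.

Are the two arms of that chain alike? They are not. C9 bears an ethyl group. C6 bears a trifluoromethyl group. The methylene ends, C8 and C2, bear two hydrogens each and nothing else, and they keep those hydrogens on the right-hand side.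

Which bond is new? C8-C2 forms, joining the two methylene ends, and the open chain closes on itself. No bond breaks in this step; the others change their order. C8-C9 drops to a single bond. C6-C2 drops to a single bond. C1-C6 rises to a double bond.

What stands on the right, then? The five carbons now make a five-membered ring, running C9, C8, C2, C6, C1 and back to C9. Where is the formal positive charge? As drawn, it stands on C9, the ring carbon that bears the ethyl group. The oxygen on C1 is now a neutral hydroxyl group, and the proton has stayed on it. C6 still bears the trifluoromethyl group, so the ring double bond has the trifluoromethyl group on one of its carbons and the hydroxyl group on the other. C8 and C2 are now two neighbouring methylene groups of the ring, and C8 is bonded to the cationic carbon.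

At B3LYP-D3(BJ)/def2-SVP in the gas phase: electronic energies, counted from the minimum at the reactant end of the path; a bond's progress is the share made of its change in Wiberg bond order between the path's two ends. The barrier comes to 14.8 kcal/mol, the reaction energy to -14.8 kcal/mol. At the saddle point C8-C2 measures 2.17 Å (bond order 0.40). The forming bond has come 38% of its way at the saddle point; the 134 steps of its class computed alike show a median of 40%, eight of ten between 33% and 50%: this step lies inside that span. Cut in two at their median reaction energy, -5.8 kcal/mol, these steps part so: the half with the lower reaction energies has its saddle points at a median of 36%, the other half at 46%: in this class the bonds have come less far at the saddle points of the steps with the lower reaction energies; this step is of the half with the lower reaction energies. Its class beside two others computed alike, in the order of their median reaction energies; each gives that median and the median of how far the bonds have come at the saddle points: a Diels-Alder reaction with an alkyne as the dienophile, 78 steps: -54.9 kcal/mol, 29%; a concerted [3,3] rearrangement of an O-allylic thiono compound to the S-allylic thiolo compound, 38 steps: -10.3 kcal/mol, 43%; this step's class, 134 steps: -5.8 kcal/mol, 40%. On a next step of this step's class allow for 10 points to either side of the class's median: eight of ten or more of its steps lie within that; less far the lower that next step's reaction energy.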